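Look at what is drawn: `Br[C:3]([CH:2]=[CH2:7])=[CH2:4].FC(F)(F)c1cccc(C[CH:9]=[O:1])c1>>FC(F)(F)c1cccc(C[C@H:9]2[CH2:4][C:3](Br)=[CH:2][CH2:7][O:1]2)c1`. Bromine sits on C3, the carbon next to the methylene end C4, and C2, on the other side of C3, carries the second methylene end, C7. On the other partner, C9 is the aldehyde carbon, double-bonded to O1, and beside it stands a methylene group that links it to a benzene ring bearing a trifluoromethyl group.

What has to change to reach the product? C4-C9 forms and C7-O1 forms. C9-O1 drops to a single bond, and so do C4-C3 and C2-C7, while C3-C2 rises to a double bond. The product holds a ring of six atoms: C9, C4, C3, C2, C7 and O1, with bromine still on C3.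

The step drawn here, read from left to right, is a hetero-Diels-Alder reaction of a diene with a heterodienophile.

The saddle point and the minima on both sides were optimised at B3LYP-D3(BJ)/def2-SVP. At the saddle point the reacting atoms form a ring of six atoms, and the shape is endo. Every other level you meet here is a single point on those geometries.

So what is open? How high is the barrier, and how far does the number differ from level to level? Unless something else is named, barriers are counted from the separated molecules and given in electronic energy, in the gas phase, at B3LYP-D3(BJ)/def2-SVP. This step has a barrier that comes to 16.9 kcal/mol above the separated molecules, in electronic energy at B3LYP-D3(BJ)/def2-SVP in the gas phase. Beside it stands a -30.6 kcal/mol reaction energy between the separate, relaxed molecules of the two sides, in electronic energy at B3LYP-D3(BJ)/def2-SVP in the gas phase.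

Now the single points, one name after another. Start with B3LYP/6-31G(d). What do you get? The step has a barrier that comes to 26.1 kcal/mol above the separated molecules, in electronic energy at B3LYP/6-31G(d)//B3LYP-D3(BJ)/def2-SVP in the gas phase. Next to that you find a -23.5 kcal/mol reaction energy between the separate, relaxed molecules of the two sides, in electronic energy at B3LYP/6-31G(d)//B3LYP-D3(BJ)/def2-SVP in the gas phase. And the shift? Set against B3LYP-D3(BJ)/def2-SVP, B3LYP/6-31G(d)//B3LYP-D3(BJ)/def2-SVP raises the barrier, counted from the separated molecules, by 9.2 kcal/mol; both barriers are in electronic energy in the gas phase.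

Now change the basis set and take B3LYP/def2-SVP. Here you read a barrier that comes to 26.6 kcal/mol above the separated molecules, in electronic energy at B3LYP/def2-SVP//B3LYP-D3(BJ)/def2-SVP in the gas phase. With it comes a -23.6 kcal/mol reaction energy between the separate, relaxed molecules of the two sides, in electronic energy at B3LYP/def2-SVP//B3LYP-D3(BJ)/def2-SVP in the gas phase. Set against B3LYP-D3(BJ)/def2-SVP, B3LYP/def2-SVP//B3LYP-D3(BJ)/def2-SVP raises the barrier, counted from the separated molecules, by 9.7 kcal/mol; both barriers are in electronic energy in the gas phase.

What about B3LYP-D3(BJ)/def2-TZVP, which has another basis set than the geometry's own level? You get a barrier that comes to 20.9 kcal/mol above the separated molecules, in electronic energy at B3LYP-D3(BJ)/def2-TZVP//B3LYP-D3(BJ)/def2-SVP in the gas phase. Alongside stands a -23.0 kcal/mol reaction energy between the separate, relaxed molecules of the two sides, in electronic energy at B3LYP-D3(BJ)/def2-TZVP//B3LYP-D3(BJ)/def2-SVP in the gas phase. Set against B3LYP-D3(BJ)/def2-SVP, B3LYP-D3(BJ)/def2-TZVP//B3LYP-D3(BJ)/def2-SVP raises the barrier, counted from the separated molecules, by 4.0 kcal/mol; both barriers are in electronic energy in the gas phase.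

Turn to the other functional, with PBE0-D3(BJ)/def2-SVP. The step now comes with a barrier that comes to 15.2 kcal/mol above the separated molecules, in electronic energy at PBE0-D3(BJ)/def2-SVP//B3LYP-D3(BJ)/def2-SVP in the gas phase. Beside it you have a -39.2 kcal/mol reaction energy between the separate, relaxed molecules of the two sides, in electronic energy at PBE0-D3(BJ)/def2-SVP//B3LYP-D3(BJ)/def2-SVP in the gas phase. Set against B3LYP-D3(BJ)/def2-SVP, PBE0-D3(BJ)/def2-SVP//B3LYP-D3(BJ)/def2-SVP lowers the barrier, counted from the separated molecules, by 1.7 kcal/mol; both barriers are in electronic energy in the gas phase.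

One level is left, PBE0-D3(BJ)/def2-TZVP. It offers a barrier that comes to 18.1 kcal/mol above the separated molecules, in electronic energy at PBE0-D3(BJ)/def2-TZVP//B3LYP-D3(BJ)/def2-SVP in the gas phase. Next to that stands a -33.2 kcal/mol reaction energy between the separate, relaxed molecules of the two sides, in electronic energy at PBE0-D3(BJ)/def2-TZVP//B3LYP-D3(BJ)/def2-SVP in the gas phase. And the shift this time? Set against B3LYP-D3(BJ)/def2-SVP, PBE0-D3(BJ)/def2-TZVP//B3LYP-D3(BJ)/def2-SVP raises the barrier, counted from the separated molecules, by 1.2 kcal/mol; both barriers are in electronic energy in the gas phase.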